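What sits at the reacting atoms? In `C[CH:3]1N(O)[C:5]1(C)[NH2:2]` the ring has three members: C3, C5 and a nitrogen that carries a hydroxyl group. C3 bears a methyl group and a hydrogen; C5 bears a methyl group and the amino nitrogen N2, and H2 is one of the two hydrogens on N2. The partner `[O:9]=[CH2:6]` is formaldehyde, with C6 doubly bonded to O9 and two hydrogens on C6. The reaction as drawn is `C[CH:3]1N(O)[C:5]1(C)[NH2:2].[O:9]=[CH2:6]>>[H]/[N:2]=[C:5](/C)N(O)[CH:3](C)[CH2:6][OH:9]`. The bonds that change in this step: a carbon-carbon bond forms, a hydrogen-oxygen bond forms, a carbon-carbon bond breaks, a hydrogen-nitrogen bond breaks, a carbon-nitrogen single bond becomes a double bond and a carbon-oxygen double bond becomes a single bond; the members of its class, steps that start from two molecules, drawn from a public data set and recomputed here, share this pattern. The class takes in which changing bonds share an atom and leaves out all else in a structure; in size the members go up to 10 non-hydrogen atoms.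

What happens to the ring? C3-C5 breaks, so the three-membered ring opens between its two carbons.

Where does C3 find its new partner? C3-C6 forms, joining this ring carbon to the carbon of formaldehyde, and C6-O9 drops to a single bond.

What becomes of H2? N2-H2 breaks and O9-H2 forms, which takes H2 from the amino nitrogen to the oxygen of formaldehyde. C5-N2 rises to a double bond.

Which atoms take part at the saddle point? There the reacting atoms form a ring of six atoms: C3, C6, O9, H2, N2 and C5.

What does the product bear at these atoms? In `[H]/[N:2]=[C:5](/C)N(O)[CH:3](C)[CH2:6][OH:9]` C3 bears a methylene group that ends in a new hydroxyl group, C5 is an imine carbon, and N2 has one hydrogen.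

Both barriers count from the separated molecules, at B3LYP-D3(BJ)/def2-SVP, with geometries and harmonic frequencies of that level, as ideal gases at 298.15 K and 1 atm each; in this class two molecules meet at the saddle point. To the electronic barrier are added the changes in zero-point energy and thermal enthalpy and the entropy term, which is minus the temperature times the change in entropy. This step's barrier: 22.4 kcal/mol in electronic energy, 35.4 kcal/mol in free energy; the correction is +13.0 kcal/mol. At the saddle point the two partners travel and tumble as one body; the free motion that is lost shows in the entropy term, +13.1 kcal/mol by itself. Over 92 counted steps of the class: a median correction of +11.3 kcal/mol, +9.6 kcal/mol to +12.6 kcal/mol for four in five; this step's correction lies over that range. Adding 11.3 kcal/mol to the electronic barrier of each of these steps gave the one in free energy to within 1.7 kcal/mol in at least four cases in five: the margin to keep. The rule's answer for this step is 33.7 kcal/mol, the calculated barrier 35.4 kcal/mol; they part by 1.7 kcal/mol: inside the margin; the margin is the greater distance from the median to an end of the range, so a step past the end nearer the median may still fall inside it. On the same geometries the more reliable ωB97M-V/def2-TZVP gives this step an electronic barrier of 31.4 kcal/mol.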